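The groups on the reacting atoms come straight off the drawing: `O=[N+]([O-])c1cccc([C:9]([CH:2]=[CH2:8])=[N+:1]=[N-:7])c1>>O=[N+]([O-])c1cccc([C:9]2=[CH:2][CH2:8][N:7]=[N:1]2)c1`. In the reactant, C9 carries three groups: the diazo unit, with N1 bonded to C9 and N7 at the outer end; a vinyl group, with C2 bonded to C9 and C8 at the outer end; and a benzene ring. That benzene ring bears a nitro group meta to the ring carbon joined to C9, so the nitro group stands on none of the reacting atoms. C2 bears one hydrogen, C8 bears two, and neither nitrogen carries a substituent. N1 is drawn with a formal positive charge and N7 with a formal negative charge.

As drawn, from left to right, this step is a 1,5-electrocyclisation of a vinyldiazo compound to a 3H-pyrazole.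

Read along the reactant, N7, N1, C9, C2 and C8 make an open chain, with a nitrogen at one end and a methylene carbon at the other. The new bond joins those two ends: C8-N7 forms, and it is the one bond that forms in this step. No bond breaks outright. C2-C9 rises to a double bond and C8-C2 drops to a single bond, so the carbon-carbon double bond of the vinyl group moves one place along the chain; C9-N1 also drops to a single bond. The two nitrogens stay bonded to each other, and in the product they are drawn joined by a double bond, with neither bearing a formal charge. In the product, N1, C9, C2, C8 and N7 make up a five-membered ring. C8 keeps its two hydrogens and now lies between C2 and N7, C2 keeps its one hydrogen, and C9 lies between N1 and C2 and still carries the benzene ring with its nitro group. No hydrogen changes place, so reactant and product are isomers. The question for the path is how far C8-N7 has come at the saddle point.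

At B3LYP-D3(BJ)/def2-SVP in the gas phase: electronic energies, counted from the minimum at the reactant end of the path; a bond's progress is the share made of its change in Wiberg bond order between the path's two ends. The barrier comes to 23.9 kcal/mol, the reaction energy to -8.6 kcal/mol. The saddle point has C8-N7 at 2.19 Å (bond order 0.44). The 58 steps of its class, computed alike, have a median of 41% for how far the forming bond has come at the saddle point, and eight of ten lie between 38% and 43%; here it is 39%: this step lies at the lower edge of that span. These steps split at their median reaction energy, -2.4 kcal/mol: the half with the lower reaction energies has its saddle points at a median of 40%, the other half at 42%: in this class the bonds have come less far at the saddle points of the steps with the lower reaction energies; this step is of the half with the lower reaction energies. Three classes computed alike, in the order of their median reaction energies, each with that median and with the median of how far the bonds have come at its saddle points: a 1,3-dipolar cycloaddition of an azimine to an alkyne, 158 steps: -51.5 kcal/mol, 30%; a [3,3]-sigmatropic rearrangement of an allylic imidate to an amide (the Overman type), 90 steps: -19.1 kcal/mol, 45%; this step's class, 58 steps: -2.4 kcal/mol, 41%. This step's reaction energy is better taken from ωB97M-V/def2-TZVP, which on the same geometries gives -15.6 kcal/mol. At ωB97M-V/def2-TZVP the median reaction energy for this step's class would be about -9 kcal/mol in place of -2.4 kcal/mol.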